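The question asks how high the barrier is for the ring closure `COCc1ccc[n:4][c:2]1[N:9]=[N+:8]=[N-:1]>>COCc1ccc[n:4]2[c:2]1[n:9][n:8][n:1]2`, and how far that figure differs from one setting of the calculation to the next.

The azide group sits on C2 of a pyridine ring. C2 has two ring neighbours: on one side the ring nitrogen N4, on the other a ring carbon that bears the methoxymethyl group, a methylene joined to the ring and to an oxygen that carries a methyl group. The remaining three ring positions carry hydrogen alone. In the azide, N9 is the nitrogen bonded to C2, N8 is the central nitrogen with a formal plus charge, and N1 is the terminal nitrogen with a formal minus charge. N4 and N9 are both bonded to C2, so a link between N1 and N4 closes the chain N1, N8, N9, C2, N4 into a ring. N4-N1 forms in this step, and no bond breaks. All three azide nitrogens stay in the molecule, and the product is an isomer of the reactant. The product as drawn has a five-membered ring of four nitrogens and one carbon, fused to the six-membered ring. C2 and N4 are the two atoms that the rings share. C2-N9, drawn as a single bond from the pyridine ring to the azide, becomes a bond inside the new ring, and so does N8-N1, drawn as a double bond in the azide. The formal charges of the azide are absent from the product as drawn. The methoxymethyl group stays on its ring carbon, and none of its bonds changes.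

Each number in a solvent rests on single points at the gas-phase geometries, in electronic energy at B3LYP-D3(BJ)/def2-SVP, and is set against the gas phase; the barrier is counted from the minimum at the reactant end of the path; up to 0.5 kcal/mol counts as about the same. The bond at stake is N4-N1, between the ring nitrogen and the terminal azide nitrogen. The calculation finds a barrier of 19.6 kcal/mol in the gas phase for this ring closure. Acetonitrile lowers the barrier by 1.0 kcal/mol in the conductor-like model and lowers it by 1.7 kcal/mol in SMD. Toluene lowers the barrier by 0.5 kcal/mol in the conductor-like model and lowers it by 1.1 kcal/mol in SMD: the first counts as about the same as in the gas phase. Between the two solvents in the conductor-like model the barrier differs by 0.5 kcal/mol, which counts as about the same. Charges are IAO charges. The labelled atoms are the ring nitrogen N4, the ring carbon C2 and the azide nitrogens N9, N8 and N1, and the bonds that change at them are N4-N1, which forms, and C2-N9, N8-N9 and N8-N1, which change in order. At the transition state the labelled atoms bear 0.35 e less charge, signs aside, than at the reactant end of the path. In every 100 steps computed alike whose labelled atoms bear over 0.10 e less charge, signs aside, at the transition state, acetonitrile in the conductor-like model lowers the barrier in 31, raises it in 33 and leaves it about the same in 36: this step belongs to the 31 with the lower barrier; in SMD acetonitrile lowers this step's barrier.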